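I begin with what hangs on the reacting atoms in `F[C@@H:8]([CH2:3][CH:2]=[CH2:4])[C:7](F)=[CH2:5]>>F/[CH:8]=[C:7](\F)[CH2:5][CH2:4][CH:2]=[CH2:3]`. C8 bears a fluorine and a hydrogen. C7 bears a fluorine and a double bond to C5, a methylene end. C3 is a methylene group between C8 and C2. C2 carries a double bond to C4, the other methylene end. Now I read across the arrow. C4-C5 forms. C3-C8 breaks. C2-C3 rises to a double bond, and so does C8-C7. C4-C2 drops to a single bond, and so does C7-C5. Each fluorine stays on its carbon, so the product has one on each end of the new C8-C7 double bond.

The step drawn here, read from left to right, is a Cope rearrangement.

The six reacting atoms make a ring, and the saddle point has it as a boat. How high is that saddle point? And which number do I call the barrier, when one saddle point can be quoted in several ways?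

I fix my terms. The setting, unless another is named: electronic energy, ωB97M-V/def2-TZVP//B3LYP-D3(BJ)/def2-SVP, the gas phase, with a barrier measured from the reactant at its lowest located minimum.

The calculation gives a barrier of 49.3 kcal/mol in electronic energy above the reactant at its lowest located minimum at ωB97M-V/def2-TZVP//B3LYP-D3(BJ)/def2-SVP in the gas phase.

I go through the kinds of energy in turn. The climb comes out as a barrier of 48.1 kcal/mol in electronic energy with zero-point energy above the reactant at its lowest located minimum at ωB97M-V/def2-TZVP//B3LYP-D3(BJ)/def2-SVP in the gas phase. At B3LYP-D3(BJ)/def2-SVP in the gas phase, electronic energy with zero-point energy in place of electronic energy lowers the barrier, counted from the reactant at its lowest located minimum, by 1.2 kcal/mol.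

Enthalpy is my next stop. The enthalpy of activation is the difference in enthalpy between the transition state and the reactant. I write down a barrier of 47.6 kcal/mol in enthalpy above the reactant at its lowest located minimum at ωB97M-V/def2-TZVP//B3LYP-D3(BJ)/def2-SVP in the gas phase. At B3LYP-D3(BJ)/def2-SVP in the gas phase, enthalpy in place of electronic energy lowers the barrier, counted from the reactant at its lowest located minimum, by 1.7 kcal/mol.

Now free energy, with all modes harmonic. I arrive at a barrier of 49.3 kcal/mol in free energy (harmonic, 1 atm) above the reactant at its lowest located minimum at ωB97M-V/def2-TZVP//B3LYP-D3(BJ)/def2-SVP in the gas phase. At B3LYP-D3(BJ)/def2-SVP in the gas phase, free energy (harmonic, 1 atm) in place of electronic energy moves the barrier, counted from the reactant at its lowest located minimum, by 0.0 kcal/mol: the two values count as about the same.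

Then I change the treatment of the low modes. The step now shows a barrier of 48.8 kcal/mol in free energy (low modes after Grimme, 1 atm) above the reactant at its lowest located minimum at ωB97M-V/def2-TZVP//B3LYP-D3(BJ)/def2-SVP in the gas phase. At B3LYP-D3(BJ)/def2-SVP in the gas phase, free energy (low modes after Grimme, 1 atm) in place of electronic energy moves the barrier, counted from the reactant at its lowest located minimum, by 0.5 kcal/mol: the two values count as about the same.

The standard state is the last switch. The harmonic treatment brings a barrier of 49.3 kcal/mol in free energy (harmonic, 1 M) above the reactant at its lowest located minimum at ωB97M-V/def2-TZVP//B3LYP-D3(BJ)/def2-SVP in the gas phase. The Grimme treatment brings a barrier of 48.8 kcal/mol in free energy (low modes after Grimme, 1 M) above the reactant at its lowest located minimum at ωB97M-V/def2-TZVP//B3LYP-D3(BJ)/def2-SVP in the gas phase.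

From where do I count? So far my zero has been the reactant at its lowest located minimum. The minimum at the reactant end of the path is a zero of its own. Counted from there, the step has a barrier of 47.5 kcal/mol in electronic energy above the minimum at the reactant end of the path at ωB97M-V/def2-TZVP//B3LYP-D3(BJ)/def2-SVP in the gas phase.

Where does the step lead? I note a 2.7 kcal/mol reaction energy in electronic energy between the minima at the two ends of the path at B3LYP-D3(BJ)/def2-SVP in the gas phase. I close on a 3.1 kcal/mol reaction energy in electronic energy between the minima at the two ends of the path at ωB97M-V/def2-TZVP//B3LYP-D3(BJ)/def2-SVP in the gas phase.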